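The acetoxymethyl member is drawn as `CC(=O)OC[N+:6](=[CH2:2])[CH-:1][CH:8]=[C:10](C)[CH3:5]>>CC(=O)OC[N:6]([CH3:2])/[CH:1]=[CH:8]\[C:10](C)=[CH2:5]`, and the 4-nitrophenyl member as `C[C:10](=[CH:8][CH-:1][N+:6](c1ccc([N+](=O)[O-])cc1)=[CH2:2])[CH3:5]>>C[C:10](/[CH:8]=[CH:1]\[N:6](c1ccc([N+](=O)[O-])cc1)[CH3:2])=[CH2:5]`.

One class holds both reactions shown: taken from left to right as drawn, either one is a [1,6] shift of hydrogen from a methyl group, cis to the dipole on the far carbon of the vinyl group, to the methylene end of a vinyl azomethine ylide, giving an N-methyl-1-aminodiene.

Common to both reactions is the chain C2, N6, C1, C8, C10, C5, with a methyl group on C10 besides C5, and with H5 on C5. On the left-hand side, N6 carries a formal positive charge and a double bond to C2, C1 carries a formal negative charge, C8 and C10 share a double bond, and C5 is a methyl carbon. On the right-hand side, the formal charges are gone, C2 is a methyl carbon on N6, and C5 is a terminal methylene carbon. The bond H5-C2 forms and the bond H5-C5 breaks. N6-C2 drops to a single bond, and so does C10-C8; C8-C1 rises to a double bond, and so does C5-C10.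

The one group that is changed stands on N6, on both sides of each reaction. N6 is itself an atom whose bonds change, and it is bonded to C2, the atom of the new bond to H5. In the acetoxymethyl member, N6 holds a methylene carbon, and that carbon is bonded to the oxygen of an acetate unit. In the 4-nitrophenyl member, N6 holds a carbon of a benzene ring, and the nitro group stands on the ring carbon opposite it. None of the atoms of either group takes part in a bond that forms or breaks.

A reaction energy is, for both members, the difference between the reactant and the product, each at its lowest located minimum, left-hand side subtracted from right-hand side; gas phase and electronic energy are common to the four reaction energies; the structures of reactants and products were optimised once, at B3LYP-D3(BJ)/def2-SVP, and both levels use them; which member has the lower, that is the more negative, reaction energy is said only for differences above 1.0 kcal/mol. Taken at M06-2X/def2-TZVP, the reaction energy is -30.0 kcal/mol in the acetoxymethyl member's case and -32.1 kcal/mol in the 4-nitrophenyl member's; the 4-nitrophenyl member's reaction energy is the lower of the two, by 2.1 kcal/mol. The acetoxymethyl member has a reaction energy of -32.5 kcal/mol at ωB97M-V/def2-TZVP, the 4-nitrophenyl member one of -33.2 kcal/mol; the two differ by 0.7 kcal/mol: too close to call. Run the 4-nitrophenyl member's reaction forwards and the acetoxymethyl member's backwards, on paper: the energy of that exchange is the 4-nitrophenyl member's reaction energy less the acetoxymethyl member's. The shifts from M06-2X/def2-TZVP to ωB97M-V/def2-TZVP are -2.5 kcal/mol (the acetoxymethyl member) and -1.1 kcal/mol (the 4-nitrophenyl member); the difference reads -2.1 kcal/mol at M06-2X/def2-TZVP and -0.7 kcal/mol at ωB97M-V/def2-TZVP and so changes by 1.4 kcal/mol. For this class the count runs over 58 pairs, which draw on 63 reactions: by size, reaction energies shift by 1.4 kcal/mol in the median and differences change by 0.5 kcal/mol; eight in ten differences change by no more than 1.1 kcal/mol; a lower member can be named at M06-2X/def2-TZVP in 51 pairs: at ωB97M-V/def2-TZVP the same member is lower in 49, the other in none, and the call is too close in 2; this pair is one of the pairs counted for the class. For a pair of the class that was not counted, estimate the difference at ωB97M-V/def2-TZVP by the one at M06-2X/def2-TZVP; eight times out of ten the two lie within 1.1 kcal/mol; the lower member stays the lower in 49 of 51 pairs that can be ranked; a difference changes by 0.5 kcal/mol in the median, a reaction energy on its own shifts by 1.4 kcal/mol: at least twice as much; whether either level is right in itself, these counts do not say. The rule, applied to this pair, misses by 1.4 kcal/mol, outside the 1.1 kcal/mol allowed; and a ranking is possible at M06-2X/def2-TZVP (the 4-nitrophenyl member lower) but not at ωB97M-V/def2-TZVP.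

How often such an estimate holds was counted on some computed cases of the class; for further cases it may hold less often.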